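`C[C:8](=[O:3])[C:7](C(F)(F)F)=[C:5]=[O:9].[CH:10]#[CH:6]`

One group changes, and nothing else. The trifluoromethyl group on C7 gives way to a 2-pyridyl group. I write the first reaction down: `C[C:8](=[O:3])[C:7](C(F)(F)F)=[C:5]=[O:9].[CH:10]#[CH:6]>>C[c:8]1[o:3][cH:10][cH:6][c:5](=[O:9])[c:7]1C(F)(F)F`. The second member starts from `CC(=O)C(=C=O)c1ccccn1`, with the same partner, `C#C`.

I read the atoms one by one. C8 carries the methyl group and O3. C5 carries O9 and stands doubly bonded to C7. C10 and C6 are the two alkyne carbons, joined by a triple bond. Two bonds form: O3-C10 and C5-C6. O3 ends up bonded to C8 and C10. C5 ends up bonded to C6, C7 and O9. The product `Cc1occc(=O)c1C(F)(F)F` has a ring of six atoms.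

Now the varied group. C7 takes on no new neighbour, and its own neighbours are C5 and C8. The group therefore stands on an atom directly next to C5, and C5 receives a new bond.

I have three questions. What does this swap do to the barrier? What do the two transition states look like? Where does each step end?

I start with the barrier, and I need the convention for energies. Unless something else is named, an energy here is an electronic energy at ωB97M-V/def2-TZVP on geometries from B3LYP-D3(BJ)/def2-SVP in the gas phase, and a barrier is counted from the separated molecules. In the calculation, going from the trifluoromethyl member to the 2-pyridyl member raises the barrier in electronic energy above the separated molecules at ωB97M-V/def2-TZVP//B3LYP-D3(BJ)/def2-SVP in the gas phase by 4.0 kcal/mol, from 22.4 kcal/mol to 26.4 kcal/mol.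

Next come the transition states. Charges are IAO charges and bond orders are Wiberg bond orders in the IAO basis, at B3LYP-D3(BJ)/def2-SVP. The varied group stands beside C5. I take C5-C6 and set it against O3-C10. Which of the two has come further in the trifluoromethyl member? At the transition state of the trifluoromethyl member, O3-C10 is less advanced than C5-C6. And in the other member? C5-C6 is further along than O3-C10 at the transition state of the 2-pyridyl member.

Where on the path do these structures stand? The transition state is early in both members.

I now go through progress, charges on the reacting atoms and evenness, member against member. The two members are about the same in the mean share of their change in bond order that the two forming bonds have made, the charge on O3, the charge on C5, the charge on C10, the charge on C6 and the synchronicity, all at the transition state.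

Now the end of the step, with both products relaxed. The reaction energy in electronic energy between the separate, relaxed molecules of the two sides at ωB97M-V/def2-TZVP//B3LYP-D3(BJ)/def2-SVP in the gas phase for the trifluoromethyl member, -56.4 kcal/mol, and that for the 2-pyridyl member, -56.0 kcal/mol, are about the same.

I take one more look at the barriers. The barrier in electronic energy above the separated molecules at B3LYP-D3(BJ)/def2-SVP in the gas phase for the 2-pyridyl member, 20.2 kcal/mol, is higher than that for the trifluoromethyl member, 15.1 kcal/mol.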